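`C=C[N:7]=[N+:5]=[N-:2].C[C:3]#[C:1]c1cccnc1`

A vinyl group on N7, a pyridine ring on C1 and a methyl group on C3 are the substituents at the reacting atoms of `C=C[N:7]=[N+:5]=[N-:2].C[C:3]#[C:1]c1cccnc1>>C=C[n:7]1[n:5][n:2][c:3](C)[c:1]1-c1cccnc1`. The step drawn here, read from left to right, is a 1,3-dipolar cycloaddition of an azide to an alkyne. In the azide `C=C[N:7]=[N+:5]=[N-:2]` the three nitrogen atoms form an unbranched chain from N7 through N5 to N2, drawn with a formal positive charge on N5 and a formal negative charge on the terminal N2. N7 is bound to the substituted alkene carbon of the vinyl group, whose other end is a methylene. In the alkyne `C[C:3]#[C:1]c1cccnc1`, C1 and C3 are the two ends of the triple bond, and neither bears hydrogen. One ring carbon stands between the ring nitrogen of the pyridine and the carbon bound to C1. Two bonds form in this step, N7-C1 and N2-C3, each joining an end of the azide chain to an end of the alkyne. The product `C=C[n:7]1[n:5][n:2][c:3](C)[c:1]1-c1cccnc1` holds a new five-membered triazole ring, with N7 as its vinyl-bearing nitrogen, C1 and C3 as its two substituted carbons, and N5 and N2 as its two bare nitrogens. The geometries come from B3LYP-D3(BJ)/def2-SVP; the barriers, electronic energies in the gas phase, count from the separated molecules. At M06-2X/def2-TZVP this step's barrier is 24.1 kcal/mol, at ωB97M-V/def2-TZVP 21.2 kcal/mol: a move by -2.9 kcal/mol. Eight of ten of the 170 steps of its class computed alike show a move between -3.2 kcal/mol and -2.3 kcal/mol, with a median of -2.7 kcal/mol: this step lies inside that span. For a next step computed alike expect the barrier at ωB97M-V/def2-TZVP within 0.5 kcal/mol of its barrier at M06-2X/def2-TZVP plus the class's median: of the steps counted, eight of ten or more bear that out. This step's own barriers, 24.1 kcal/mol at M06-2X/def2-TZVP and 21.2 kcal/mol at ωB97M-V/def2-TZVP, differ by 2.9 kcal/mol; the sum with the median, 21.4 kcal/mol, is 0.2 kcal/mol off, within the allowance. This step belongs to the 170 steps counted.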